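Which bonds have to be made and broken in `FC(F)(F)[C:9]#[CH:5].C[B:3](C)[Cl:1]>>C[B:3](C)/[CH:5]=[C:9](/C(F)(F)F)[Cl:1]`, and what stands at the reacting atoms on each side?

C5-B3 and C9-Cl1 have to be made, and B3-Cl1 has to be broken. As drawn, from left to right, this step is a haloboration of an alkyne, boron and the halogen adding to one side over four centres.

On the left stand two neutral molecules. The first is a terminal alkyne: C5 carries one hydrogen and is joined by a triple bond to C9, and C9 carries a trifluoromethyl group. The second is a boron compound in which B3 carries two methyl groups and Cl1, three substituents in all. On the right stands one molecule, an alkene that holds every atom of both partners. C5-C9 is a double bond there. C5 carries its hydrogen and a dimethylboryl group, whose boron B3 again has three substituents: the two methyl groups and C5. Cl1 passes from B3 to C9, where it stands beside the trifluoromethyl group. Across the double bond, as drawn, B3 and Cl1 stand cis to each other, and the hydrogen on C5 stands cis to the trifluoromethyl group.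

Electronic energies in the gas phase are used throughout; one set of geometries, optimised at B3LYP-D3(BJ)/def2-SVP, serves both levels; reaction energies are differences between the separate, relaxed molecules of the two sides. This step's reaction energy reads -19.6 kcal/mol at B3LYP-D3(BJ)/def2-SVP and -16.5 kcal/mol at B3LYP-D3(BJ)/def2-TZVP: a shift of +3.1 kcal/mol. In this class, with 62 steps counted, shifts run from +2.4 kcal/mol to +4.0 kcal/mol in eight cases of ten, with a median of +3.1 kcal/mol; this step is among those counted and lies inside that span. Given a further step of the class, its reaction energy at B3LYP-D3(BJ)/def2-SVP plus 3.1 kcal/mol stands for the one at B3LYP-D3(BJ)/def2-TZVP, with a margin of 0.9 kcal/mol, as far as that span reaches from the median; that margin is on the change of level alone. On this step -19.6 kcal/mol plus 3.1 kcal/mol gives -16.5 kcal/mol, which is the value computed at B3LYP-D3(BJ)/def2-TZVP to the tenth.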